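What can be read off the drawn structures before any energy is asked for? The diene `[CH2:7]=[CH:4][C:5](=[CH2:9])C` carries a methyl group on C5, next to its terminus C9, while C4 and C7 bear only hydrogen. The alkene `C/[CH:3]=[CH:6]/C=O` has a methyl group on C3 and the aldehyde group on C6. The new bonds are C7-C3, which forms, and C9-C6, which forms as well. C4-C5 rises to a double bond, while C4-C7, C5-C9 and C3-C6 drop to single bonds. The product `CC1=CC[C@H](C)[C@@H](C=O)C1` is a six-membered ring.

How high would one put the climb from the structures alone? The forecaster reasoned that the aldehyde group helps the addition and that the endo arrangement should stabilise the saddle point somewhat. It reasoned that the methyl group on C3 should weaken this help and should add a cost at the forming bond. The forecaster concluded that the barrier should lie somewhat above that of the same dienophile without this methyl group. For the reaction energy the forecaster argued that trading two pi bonds for two sigma bonds should release a great deal of energy, and that the lost conjugation of alkene and aldehyde should take some of it back.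

Which barrier is meant has to be fixed before a number can answer anything: unless something else is named, an energy here is an electronic energy at ωB97M-V/def2-TZVP on geometries from B3LYP-D3(BJ)/def2-SVP in the gas phase, and a barrier is counted from the separated molecules. For the saddle point the calculation finds a 19.0 kcal/mol barrier in electronic energy above the separated molecules at ωB97M-V/def2-TZVP//B3LYP-D3(BJ)/def2-SVP in the gas phase. On this quantity, the blind forecast of 20.5 kcal/mol for the barrier in electronic energy above the separated molecules at ωB97M-V/def2-TZVP//B3LYP-D3(BJ)/def2-SVP in the gas phase was 1.5 kcal/mol too high, which counts as a hit. The blind forecast of -38.0 kcal/mol for the reaction energy in electronic energy between the separate, relaxed molecules of the two sides at ωB97M-V/def2-TZVP//B3LYP-D3(BJ)/def2-SVP in the gas phase was 4.6 kcal/mol too high.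

What becomes of the number when the kind of energy changes? As for vibrations at rest, going from electronic energy to electronic energy with zero-point energy at B3LYP-D3(BJ)/def2-SVP in the gas phase raises the barrier, counted from the separated molecules, by 1.9 kcal/mol. The enthalpy comes out as a 20.1 kcal/mol barrier in enthalpy above the separated molecules at ωB97M-V/def2-TZVP//B3LYP-D3(BJ)/def2-SVP in the gas phase. The harmonic free energy yields a 34.2 kcal/mol barrier in free energy (harmonic, 1 atm) above the separated molecules at ωB97M-V/def2-TZVP//B3LYP-D3(BJ)/def2-SVP in the gas phase. With the low modes treated after Grimme, the result is a 34.5 kcal/mol barrier in free energy (low modes after Grimme, 1 atm) above the separated molecules at ωB97M-V/def2-TZVP//B3LYP-D3(BJ)/def2-SVP in the gas phase. The standard state of a free energy for dissolved species refers every species to a concentration of one mole per litre and not to the pressure of an ideal gas. In that convention the computed value is a 32.3 kcal/mol barrier in free energy (harmonic, 1 M) above the separated molecules at ωB97M-V/def2-TZVP//B3LYP-D3(BJ)/def2-SVP in the gas phase.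

What does the choice of functional do on fixed geometries? Here, keeping the structures of the saddle point and of the minima on both sides as B3LYP-D3(BJ)/def2-SVP gave them, the barrier in electronic energy above the separated molecules in the gas phase is 11.7 kcal/mol at B3LYP-D3(BJ)/def2-SVP, 13.5 kcal/mol at PBE0-D3(BJ)/def2-TZVP, 20.0 kcal/mol at ωB97X-D/def2-TZVP and 19.0 kcal/mol at ωB97M-V/def2-TZVP. And a surrounding medium? For the one continuum, going from the gas phase to a conductor-like polarizable continuum model of toluene at B3LYP-D3(BJ)/def2-SVP, in electronic energy, moves the barrier, counted from the separated molecules, by 0.6 kcal/mol, which counts as about the same. For the other, going from the gas phase to a conductor-like polarizable continuum model of acetonitrile at B3LYP-D3(BJ)/def2-SVP, in electronic energy, raises the barrier, counted from the separated molecules, by 1.1 kcal/mol.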